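Note to self, groups first, straight from the drawing `O=[N+]([O-])[C:8]1=[C:5](Cl)[C@H:7]2CC[C@@H:9]1[C:6]2=[O:1]>>[O+:1]#[C-:6].O=[N+]([O-])[C:8]1=[CH:9]CC[CH:7]=[C:5]1Cl`: the nitro group sits on C8 and the chlorine on C5, the two ends of the ring double bond, and C7 and C9 each carry one hydrogen. The step drawn here, read from left to right, is a cheletropic loss of carbon monoxide from a cyclic ketone to a diene. Left side: one molecule, `[O:1]=[C:6]1[C@H:9]2CC[C@@H:7]1[C:5](Cl)=[C:8]2[N+](=O)[O-]`, a bicyclic ketone, which is a six-membered carbocycle with a one-carbon carbonyl bridge across it. C6 is the bridge carbon, double-bonded to O1 and tied to the two bridgeheads, C7 and C9. Right side: two molecules. One is carbon monoxide, `[C-:6]#[O+:1]`, drawn with a triple bond, a formal negative charge on C6 and a formal positive charge on O1. The other is `O=[N+]([O-])[C:8]1=[CH:9]CC[CH:7]=[C:5]1Cl`, a six-membered ring with two double bonds. Two bonds break, C7-C6 and C9-C6, both at the bridge carbon. Nothing joins a new pair of atoms on the product side; what remains is a change of drawn order between atoms already bonded. C7-C5 rises to a double bond. C8-C9 rises to a double bond. C5-C8 drops to a single bond. C6-O1 is drawn double on the left and triple on the right. C9, C8, C5 and C7 make up the diene chain, with C8 and C5 as its inner carbons. In this class one molecule becomes two; everything here is at B3LYP-D3(BJ)/def2-SVP in the gas phase, the geometries and harmonic frequencies too; for both reaction energies the reactant side's energy is taken off the product side's: a difference between the separate, relaxed molecules of the two sides. In electronic energy the reaction energy is 11.0 kcal/mol, with zero-point energy 6.9 kcal/mol: this step's correction comes to -4.1 kcal/mol. Zero-point energy is what vibrations hold even at absolute zero; where one molecule splits, some of its vibrations turn into translation and rotation of the two parts, which takes from the product side's zero-point energy. Whatever the class, over 8,144 computed steps in which one molecule becomes two, the largest with 24 non-hydrogen atoms, the median correction is -3.8 kcal/mol, four in five from -5.0 kcal/mol to -2.4 kcal/mol; without a class to go by, the estimate is the electronic reaction energy less 3.8 kcal/mol, give or take 1.4 kcal/mol. In this one class 454 steps are counted: median correction -4.1 kcal/mol, four fifths of them between -4.3 kcal/mol and -3.8 kcal/mol; this step's own correction lies inside that range. The finer rule puts the reaction energy with zero-point energy of a further step of the class at its electronic reaction energy less 4.1 kcal/mol, margin 0.3 kcal/mol, that range's farthest reach from its median; such a margin covers the correction alone and says nothing of how accurate either reaction energy is. For this step the count of molecules alone leads to 7.2 kcal/mol, the calculation to 6.9 kcal/mol: a gap of 0.3 kcal/mol, inside the count's margin of 1.4 kcal/mol. With the class's median, 11.0 kcal/mol less 4.1 kcal/mol, the estimate for this step, 6.9 kcal/mol, meets the computed value to the tenth; here the class's rule comes nearer.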